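Which bonds change in this step, and what does the calculation give for its barrier?

In `C[C@@H:9]([C:8]#[CH:3])[O:1][S:7]C>>C[CH:9]=[C:8]=[CH:3][S@:7](C)=[O:1]`, C9 on the left bears a methyl group, a hydrogen, the oxygen O1 and the alkyne carbon C8, whose partner C3 is a terminal alkyne carbon with one hydrogen; O1 is singly bonded to S7, which carries a methyl group of its own. The step drawn here, read from left to right, is a [2,3]-sigmatropic rearrangement of a propargylic sulfenate to an allenyl sulfoxide. C9-O1 breaks and C3-S7 forms. The triple bond C3-C8 becomes a double bond, C8-C9 rises to a double bond, and O1-S7 rises to a double bond. At the saddle point O1, S7, C3, C8 and C9 form a ring of five atoms. In the product C8 carries two double bonds, C3 bears sulfur and one hydrogen, C9 bears a methyl group and one hydrogen, and S7 is drawn as a stereocentre.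

Barriers from the reactant at its lowest located minimum, in electronic energy, in the gas phase, on geometries optimised at B3LYP-D3(BJ)/def2-SVP. -1.7 kcal/mol: by so much this step's barrier moves from M06-2X/def2-TZVP, 24.7 kcal/mol, to ωB97M-V/def2-TZVP, 23.0 kcal/mol. The median move among 138 steps of its class computed alike is -1.9 kcal/mol; eight of ten of those steps lie between -2.5 kcal/mol and -1.2 kcal/mol: this step lies inside that span. Take what M06-2X/def2-TZVP gives for the barrier of a next step computed alike, add the class's median, and the result estimates the ωB97M-V/def2-TZVP barrier within an allowance of 0.7 kcal/mol: eight of ten or more of the steps counted came within the allowance. The bare distance between this step's two barriers is 1.7 kcal/mol; the sum with the median, 22.8 kcal/mol, is 0.2 kcal/mol off, within the allowance. The 138 steps counted do not include this step.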